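`N[C@H:9](C/[CH:8]=[CH:5]\O)[CH:4]=O`

Notes to self on the bond bookkeeping. C9-C8 forms, C4-C5 forms, C9-C4 breaks. That is the whole list of bonds made and broken, and C5-C8, drawn double in the reactant, drops to a single bond.

The reactant is `N[C@H:9](C/[CH:8]=[CH:5]\O)[CH:4]=O`. C9 carries the amino group, the formyl carbon C4 and a methylene group that leads on to C8. C8 is doubly bonded to C5, and C5 bears the hydroxyl group. The product is `N[C@@H:9]1C[C@H:8]1[C@@H:5](O)[CH:4]=O`. There C9, the methylene carbon and C8 make a three-membered ring, and the formyl group has moved from C9 to C5, which keeps its hydroxyl group. So the formyl carbon changes its neighbour while the alkene carbons each take up one new partner. At the saddle point the reacting atoms C9, C8, C5 and C4 form a ring of four atoms.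

The saddle point and the minima on both sides were optimised at B3LYP-D3(BJ)/def2-SVP; every other level named below is a single point on those geometries.

Questions I want answered. How high is the barrier at the level of the geometries? What do the other three levels give for it? What does the dispersion term do to it? How large is each shift against the level of the geometries?

Convention for everything below: unless something else is named, an energy here is an electronic energy at B3LYP-D3(BJ)/def2-SVP in the gas phase, and a barrier is counted from the minimum at the reactant end of the path.

Barriers, all four levels side by side: with the saddle point and the minima on both sides kept as optimised at B3LYP-D3(BJ)/def2-SVP, the barrier in electronic energy above the minimum at the reactant end of the path in the gas phase comes to 71.6 kcal/mol at B3LYP-D3(BJ)/def2-SVP, 71.6 kcal/mol at B3LYP/def2-SVP, 70.1 kcal/mol at M06-2X/def2-TZVP and 71.7 kcal/mol at ωB97M-V/def2-TZVP.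

Reaction energies next, in the same order of levels. For the level of the geometries the calculation finds a reaction energy of 13.1 kcal/mol in electronic energy between the minima at the two ends of the path at B3LYP-D3(BJ)/def2-SVP in the gas phase. Leaving the dispersion term out yields a reaction energy of 11.9 kcal/mol in electronic energy between the minima at the two ends of the path at B3LYP/def2-SVP//B3LYP-D3(BJ)/def2-SVP in the gas phase. The third level in the row has a reaction energy of 9.5 kcal/mol in electronic energy between the minima at the two ends of the path at M06-2X/def2-TZVP//B3LYP-D3(BJ)/def2-SVP in the gas phase. The fourth comes out with a reaction energy of 10.7 kcal/mol in electronic energy between the minima at the two ends of the path at ωB97M-V/def2-TZVP//B3LYP-D3(BJ)/def2-SVP in the gas phase.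

Now the shifts of the barrier. On the dispersion term: at B3LYP-D3(BJ)/def2-SVP, in electronic energy, the D3(BJ) dispersion term moves the barrier, counted from the minimum at the reactant end of the path, by 0.0 kcal/mol, which counts as about the same. Then the next level: in electronic energy in the gas phase, the change from B3LYP-D3(BJ)/def2-SVP to M06-2X/def2-TZVP//B3LYP-D3(BJ)/def2-SVP lowers the barrier, counted from the minimum at the reactant end of the path, by 1.5 kcal/mol. And for the remaining one: in electronic energy in the gas phase, the change from B3LYP-D3(BJ)/def2-SVP to ωB97M-V/def2-TZVP//B3LYP-D3(BJ)/def2-SVP moves the barrier, counted from the minimum at the reactant end of the path, by 0.1 kcal/mol, which counts as about the same.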